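Exam question: describe, bond by bond, the elementary step `C[C:4](=[CH2:2])[N-:7][N+:8]#[C:1]c1ccccc1F>>C[C:4]1=[N:7][N:8]=[C:1](c2ccccc2F)[CH2:2]1`.

How far has the new bond between the two chain ends come at the saddle point, and how high is that saddle point?

The step drawn here, read from left to right, is a 1,5-electrocyclisation of an N-vinyl nitrile imine.

The answer starts from the drawing. The reactant is an open chain: a methylene end, C2, is double-bonded to C4, which bears a methyl group; C4 is joined to the negatively charged N7, then to the positively charged N8, and N8 is triple-bonded to C1. C1 bears a phenyl ring with a fluorine atom next to the point of attachment. The product is a five-membered ring.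

One new bond forms, C1-C2, and nothing is cut off. C4-C2 drops to a single bond and N7-C4 rises to a double bond. C1-N8 is triple on the left and double on the right.

How long is the forming bond at the saddle point? The optimised structure has C1-C2 at 2.41 Å at the transition state, against C1-C2 at 1.50 Å at the product end of the path.

How far has it come in electronic terms? Bond orders are Wiberg bond orders in the IAO basis and charges are IAO charges, at B3LYP-D3(BJ)/def2-SVP. C1-C2 has covered 27% of the way to its product bond order at the transition state, with a bond order of 0.32 for C1-C2. Along the chain, the saddle point shows a bond order of 1.29 for N7-C4, a bond order of 1.96 for C1-N8 and a bond order of 1.55 for C4-C2. The link between the two nitrogens, drawn single on both sides, carries a bond order of 1.37 for N7-N8.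

Where does this point lie on the path? The transition state is early. Along the path the bonds change in one stage.

Does charge pass between the two atoms that join? C2 carries -0.38 e on C2 at the reactant end of the path and -0.37 e on C2 at the transition state. C1 carries 0.05 e on C1 at the reactant end of the path and 0.04 e on C1 at the transition state.

Now the height of the climb. The level here is ωB97M-V/def2-TZVP//B3LYP-D3(BJ)/def2-SVP in the gas phase and the kind of energy free energy (harmonic, 1 atm), save where another is named; a barrier is measured from the minimum at the reactant end of the path. The calculation gives a barrier in free energy (harmonic, 1 atm) above the minimum at the reactant end of the path at ωB97M-V/def2-TZVP//B3LYP-D3(BJ)/def2-SVP in the gas phase that comes to 14.4 kcal/mol.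

And where does the step end? It ends with a reaction energy in free energy (harmonic, 1 atm) between the minima at the two ends of the path at ωB97M-V/def2-TZVP//B3LYP-D3(BJ)/def2-SVP in the gas phase that comes to -49.7 kcal/mol.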